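`[H]/N=[C:6](\C[CH:8]=[C:9](N)N)[NH2:3]`

In this step C6-C8 forms, C9-N3 forms and C6-N3 breaks: `[H]/N=[C:6](\C[CH:8]=[C:9](N)N)[NH2:3]>>[H]/N=[C:6]1\C[CH:8]1[C:9](N)(N)[NH2:3]`. The class of this step gathers steps that start from one molecule, drawn from two public data sets and recomputed alike, in each of which, as here, a carbon-carbon bond forms, a carbon-nitrogen bond forms, a carbon-nitrogen bond breaks and a carbon-carbon double bond becomes a single bond. Membership goes by the changing bonds and by which of them share an atom, not by what else the molecule bears; the largest member has 10 non-hydrogen atoms.

The reactant is an open chain of four carbons with nitrogen at both ends. At one end stands C6, an amidine carbon: it bears an imine nitrogen with its one hydrogen by a double bond, the amino nitrogen N3 by a single bond, and a methylene carbon. That methylene joins C6 to C8. C8 carries one hydrogen and a double bond to C9, and C9 bears two amino groups.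

The amino nitrogen N3 has to pass from C6 to C9. In the same step C9-C8 drops to a single bond. At the saddle point the reacting atoms form a ring of four atoms.

The product has a new three-membered carbon ring, made of C6, the methylene carbon and C8. In it C6 bears the imine nitrogen, C8 bears its hydrogen and C9, and C9 is a saturated carbon with three amino groups, N3 among them.

On geometries from B3LYP-D3(BJ)/def2-SVP throughout: electronic energies in the gas phase, with barriers from the minimum at the reactant end of the path. 78.2 kcal/mol at M06-2X/def2-TZVP, 77.6 kcal/mol at ωB97M-V/def2-TZVP: this step's barrier moves by -0.6 kcal/mol between the two. The class's own record, 182 steps computed alike: a median move of -1.1 kcal/mol, eight of ten from -2.2 kcal/mol to -0.2 kcal/mol: this step lies inside that span. What carries over to a next step computed alike is the barrier at M06-2X/def2-TZVP plus the class's median, with an allowance of 1.1 kcal/mol, as an estimate of the barrier at ωB97M-V/def2-TZVP: of the steps counted, eight of ten or more bear that out. Left as it stands, this step's 78.2 kcal/mol at M06-2X/def2-TZVP lies 0.6 kcal/mol from its barrier at ωB97M-V/def2-TZVP; the sum with the median, 77.1 kcal/mol, is 0.5 kcal/mol off, within the allowance. This step belongs to the 182 steps counted.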